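Let us start with the bonds that have to be made and broken in `CCC=[C:7]=[O:8].CC(C)(C)[CH:2]=[C:6]=O>>CC/C=[C:7]1\[O:8][C:6](=O)[C@H:2]1C(C)(C)C`. Which ones have to be made? Two, C2-C7 and C6-O8. And which have to be broken? None outright: C2-C6 drops to a single bond, and C7-O8 drops to a single bond.

Now take the molecules one at a time, and keep your eye on the labels. On the left you have `CCC=[C:7]=[O:8]`, a ketene. C7 is its central carbon, with O8 on one side and, on the other, a carbon that carries one hydrogen and an ethyl group. Beside it you have `CC(C)(C)[CH:2]=[C:6]=O`, the second ketene. Here C6 is the central carbon, with an oxygen of its own, and C2 is the end carbon, which carries one hydrogen and a tert-butyl group. On the right stands `CC/C=[C:7]1\[O:8][C:6](=O)[C@H:2]1C(C)(C)C`, and you can see that it holds a four-membered ring. Go round that ring and you meet C2, C7, O8 and C6.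

The step drawn here, read from left to right, is a [2+2] cycloaddition of two ketenes to a 4-alkylidene beta-lactone (the diketene type).

So what happens to each atom? Start with C2. It takes on C7 as a new neighbour through the new bond C2-C7, and it keeps its hydrogen and its tert-butyl group, so in the product it is a ring carbon with a defined configuration as drawn. What becomes of C7? It stays double-bonded to the carbon with the ethyl group, and that double bond now stands outside the ring. O8 was the oxygen of the first ketene, and it is now the ring oxygen, joined to C7 and, through the new bond C6-O8, to C6. And C6? It keeps its own oxygen as a carbonyl group, so the ring holds an ester link running from C2 through C6 and O8 to C7. Notice where the substituents sit: the tert-butyl group stands directly on C2, a reacting atom, while the ethyl group stands one carbon away from C7. O8 and C6 carry no alkyl group at all.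

Energies are electronic, at B3LYP-D3(BJ)/def2-SVP in the gas phase, counted from the complex of the two partners; how far a bond has come means the share made of its change in Wiberg bond order between the path's two ends. The step has a barrier of 23.4 kcal/mol and a reaction energy of -27.7 kcal/mol. At the saddle point C2-C7 measures 1.76 Å (bond order 0.61) and C6-O8 measures 2.40 Å (bond order 0.13). There the two forming bonds have come 37% of their way on the mean; in its class, 251 steps computed alike, the median is 33% and eight of ten lie between 26% and 44%: this step lies inside that span. Cut in two at their median reaction energy, -30.8 kcal/mol, these steps part so: the more downhill half has its saddle points at a median of 28%, the other half at 39%: in this class the bonds have come less far at the saddle points of the more downhill steps; this step is of the less downhill half. Its class beside two others computed alike, in the order of their median reaction energies; each gives that median and the median of how far the bonds have come at the saddle points: 67 steps of the kind an allylboration of an aldehyde: -36.4 kcal/mol, 38%; this step's own class, 251 steps: -30.8 kcal/mol, 33%; 46 steps of the kind a 1,3-shift of a silyl group from nitrogen to oxygen: +9.2 kcal/mol, 51%. Of every 100 steps of this step's class 97 have the bond in C2-C7's place further along at the saddle point, 0 the one in C6-O8's place, and in 3 the two are level or no call can be made; in this step C2-C7 is the further along. Eight of ten or more of the steps of this step's class keep within 11 points of its median; allow for as much on a next step of the class; less far the more downhill that next step is.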